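How do I think my way through the step `Clc1cccc([C:5]#[CH:4])c1.C[B:6](Cl)[Cl:8]>>C[B:6](Cl)/[CH:4]=[C:5](/c1cccc(Cl)c1)[Cl:8]`?

Take it one atom at a time, starting with what sits on the reacting atoms. C4 is the terminal carbon of the triple bond and carries a hydrogen. Its neighbour C5 carries the aromatic ring, which bears a chlorine at the meta position. B6 carries a methyl group and two chlorines, and Cl8 is one of those two. Partner A is `[CH:4]#[C:5]c1cccc(Cl)c1`, which bears C4 and C5, and partner B is `C[B:6](Cl)[Cl:8]`, which bears B6 and Cl8.

Now look across to the product. C4 keeps its hydrogen and carries boron, which still holds the methyl group and the other chlorine. C5 keeps the aromatic ring and carries Cl8. Reading the change bond by bond, C4-B6 forms, C5-Cl8 forms and B6-Cl8 breaks, and C4-C5 is drawn as a triple bond on the left and as a double bond on the right. The step drawn here, read from left to right, is a haloboration of an alkyne, boron and the halogen adding to one side over four centres.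

That leaves some open questions. How long are the three bonds at the transition state, and how far has each come? Which partner gives electrons to the other? How high is the barrier, and where does the step end?

Begin with the geometry. The saddle point has a single imaginary frequency of 244i cm-1, and its structure has 1.65 Å for C4-B6 and 2.45 Å for C5-Cl8 and 2.01 Å for B6-Cl8 at the transition state. Compare the ends of the path, with a C4-B6 distance of 1.55 Å at the product end of the path and a C5-Cl8 distance of 1.76 Å. On the other side lies a B6-Cl8 distance of 1.76 Å at the reactant end of the path.

To say how far each bond has come, we need a common measure: the charges are IAO charges and the bond orders are of Wiberg's kind, in the IAO basis, at B3LYP-D3(BJ)/def2-SVP. Which of the two new bonds has come further? C4-B6 is further along than C5-Cl8 at the transition state. In numbers, C4-B6 has made 72% of its change in bond order at the transition state, while C5-Cl8 has made 25% of its change in bond order. For the bond that breaks, B6-Cl8 has made 41% of its change in bond order. What of the carbon framework between the two new bonds? The calculation has a C4-C5 bond order of 2.07. Where, then, does this structure lie on the path? On average the three forming and breaking bonds stand at 46% of their change in bond order, and this is a central transition state.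

Which motion carries the atoms over the saddle point? C5-Cl8 makes up 79% of the stretching of the three forming and breaking bonds in the imaginary mode, and B6-Cl8 makes up 17% of the stretching of the three forming and breaking bonds in the imaginary mode.

Next, the direction of electron flow. Look at the frontier orbitals of the two partners: the gap from the HOMO of partner B to the LUMO of partner A at B3LYP-D3(BJ)/def2-SVP, 7.0 eV, is larger than the gap from the HOMO of partner A to the LUMO of partner B at B3LYP-D3(BJ)/def2-SVP, 5.6 eV. The charges at the saddle point settle the question of who gives: partner A has given up 0.36 e of charge at the transition state, and partner B has taken up 0.36 e of charge at the transition state.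

Now for the climb. What follows is free energy (harmonic, 1 atm) at ωB97M-V/def2-TZVP on geometries from B3LYP-D3(BJ)/def2-SVP in the gas phase, with each barrier counted from the complex of the two partners, wherever nothing else is named. The calculation gives a barrier of 22.4 kcal/mol at ωB97M-V/def2-TZVP//B3LYP-D3(BJ)/def2-SVP in the gas phase, in free energy (harmonic, 1 atm), above the complex of the two partners. Where does the step end? It ends with a -6.1 kcal/mol reaction energy at ωB97M-V/def2-TZVP//B3LYP-D3(BJ)/def2-SVP in the gas phase, in free energy (harmonic, 1 atm), between the minima at the two ends of the path.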